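`COC[C:7]#[C:2][CH2:9][B:6]1OCCO1.C[CH:3]=[O:8]>>COC[C:7](=[C:2]=[CH2:9])[C@H:3](C)[O:8][B:6]1OCCO1`

`C1CO[B:6]([CH2:9][C:2]#[C:7]C2CC2)O1.C[CH:3]=[O:8]>>C[C@H:3]([C:7](C1CC1)=[C:2]=[CH2:9])[O:8][B:6]1OCCO1`

The pair shown is made of two reactions of a single class: each time, from left to right as drawn, a propargylboration of an aldehyde, in which the far end of the triple bond takes the carbonyl carbon over a ring of six.

Both members take the same aldehyde, with C3 double-bonded to O8 and a methyl group on C3. Both pair it on the left-hand side with a boron compound in which B6, part of a ring of five atoms, is bonded to the methylene carbon C9. C9 is bonded to C2, and C2 is joined to C7 by a triple bond. The right-hand side of each reaction is a single molecule: an allene running through C9, C2 and C7, with C7 bonded to C3 and O8 bonded to B6. The new bonds are C7-C3 and B6-O8, and C9-B6 is lost. C2-C9 rises to a double bond, C7-C2 drops to a double bond, and O8-C3 drops to a single bond. The one group changed is the group on C7: methoxymethyl in the methoxymethyl member, cyclopropyl in the cyclopropyl member. On both sides this group sits directly on C7, an atom whose bonds change: an end of the triple bond on the left-hand side, the allene carbon bonded to C3 on the right-hand side.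

In the solvent model no structure is relaxed again: reactants and products stand as optimised in the gas phase; the reaction energies compared are electronic ones, from the single level B3LYP-D3(BJ)/def2-SVP; both reaction energies are defined alike: the difference between the separate, relaxed molecules of the two sides, with the left-hand side subtracted; lower means more negative or less positive, and a lower member is named only where the two differ by more than 1.0 kcal/mol. Taken in the gas phase, the reaction energy is -49.2 kcal/mol in the methoxymethyl member's case and -43.7 kcal/mol in the cyclopropyl member's; the difference comes to 5.5 kcal/mol, and the lower value belongs to the methoxymethyl member. The methoxymethyl member's reaction energy in a conductor-like polarizable continuum model of acetonitrile amounts to -44.1 kcal/mol, the cyclopropyl member's to -39.1 kcal/mol: a difference of 5.0 kcal/mol, and the methoxymethyl member lies lower. The difference, the cyclopropyl member's reaction energy less the methoxymethyl member's, is itself a reaction energy: that of a formal exchange, the cyclopropyl member's reaction run forwards and the methoxymethyl member's run backwards. On going from the gas phase to the conductor-like model of acetonitrile the reaction energy of the methoxymethyl member shifts by +5.1 kcal/mol, the one of the cyclopropyl member by +4.6 kcal/mol; the difference reads +5.5 kcal/mol in the gas phase and +5.0 kcal/mol in the conductor-like model of acetonitrile and so changes by 0.5 kcal/mol. Within the class (37 counted pairs from 41 reactions), one reaction energy shifts by 3.5 kcal/mol and a pair's difference by 0.4 kcal/mol (median sizes); in eight pairs out of ten the difference changes by 0.8 kcal/mol at most; a lower member can be named in the gas phase in 26 pairs: in the conductor-like model of acetonitrile the same member is lower in 26, the other in none, and the call is too close in none; this pair is one of the pairs counted for the class. If a further pair from the class is to be judged, take the difference as it stands in the gas phase and use that value in the conductor-like model of acetonitrile: eight pairs out of ten stay within 0.8 kcal/mol; of the 26 ranked pairs the ranking survives in 26; for a single reaction energy the median shift is 3.5 kcal/mol: at least twice a difference's 0.4 kcal/mol; the accuracy of the continuum model is not what these counts test. This pair: a change of 0.5 kcal/mol in the difference, within the 0.8 kcal/mol that covers eight pairs in ten; the methoxymethyl member stays the lower member, in the gas phase and in the conductor-like model of acetonitrile.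

How often such an estimate holds was counted on some computed cases of the class; for further cases it may hold less often.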